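The phenyl member: `C[C:2](c1ccccc1)=[N+:7]=[N-:6].[CH:9]#[CH:1]>>C[C@:2]1(c2ccccc2)[N:7]=[N:6][CH:1]=[CH:9]1`

The ethyl member: `CC[C:2](C)=[N+:7]=[N-:6].[CH:9]#[CH:1]>>CC[C@@:2]1(C)[N:7]=[N:6][CH:1]=[CH:9]1`

The pair shown is made of two reactions of a single class: from left to right as drawn, a 1,3-dipolar cycloaddition of a diazo compound to an alkyne each time.

Both reactions use the same alkyne, whose two carbons, C9 and C1, each bear one hydrogen, and both use a diazo group, with nitrogens N7 and N6, on a carbon C2 that also carries a methyl group. The left-hand side of each reaction is two separate molecules: a diazo compound and the alkyne. The right-hand side is one molecule, a five-membered ring made of C2, N7, N6, C1 and C9. Reading across, the ring has two bonds that the left-hand side lacks: C2-C9 is a new bond, and N6-C1 is a new bond. C2-N7 drops to a single bond, and C9-C1, a triple bond on the left, is a double bond on the right. The plus charge on N7 and the minus charge on N6 are gone. On the right, C2 has four single bonds, two of them in the ring. The one group that changes is the other substituent on C2: the phenyl member has a phenyl group there, the ethyl member an ethyl group. On both sides of each reaction, that group sits directly on C2, an atom whose bonds change.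

Reaction energies are ranked with their signs, the more negative being the lower, and not ranked at 1.0 kcal/mol or less apart; what is compared throughout is the reaction energy at B3LYP-D3(BJ)/def2-SVP in the gas phase; either member's reaction energy is a difference between the separate, relaxed molecules of the two sides: right-hand side less left-hand side; structures are not part of the comparison: reactants and products are those of B3LYP-D3(BJ)/def2-SVP, and so are the harmonic frequencies; the conditions behind a free energy are an ideal gas at 1 atm for each molecule, and 298.15 K; two molecules end as one in both reactions: translation and rotation are given up for vibration, a loss of entropy that the free energy counts and the electronic energy does not.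

The phenyl member has a reaction energy of -49.6 kcal/mol in electronic energy, the ethyl member one of -56.9 kcal/mol; the ethyl member's reaction energy is the lower of the two, by 7.3 kcal/mol.

In free energy, -33.8 kcal/mol is computed as the reaction energy of the phenyl member, -39.6 kcal/mol as that of the ethyl member, so that the ethyl member lies 5.8 kcal/mol lower.

Run the ethyl member's reaction forwards and the phenyl member's backwards, on paper: the energy of that exchange is the ethyl member's reaction energy less the phenyl member's.

As the kind of energy changes, the phenyl member's reaction energy shifts by +15.8 kcal/mol, the ethyl member's by +17.3 kcal/mol; the difference reads -7.3 kcal/mol in electronic energy and -5.8 kcal/mol in free energy and so changes by 1.5 kcal/mol.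

In this class, where 329 pairs of 315 reactions are counted, the median shift of a reaction energy is 17.5 kcal/mol in size, the median change of a difference 0.5 kcal/mol; eight in ten differences change by 1.3 kcal/mol or less; ranking is possible in electronic energy for 261 pairs: in free energy the ranking comes out the same in 231, opposite in none, too close to call in 30; this pair was itself counted.

For one more pair from the class, the difference in free energy can be put equal to the one in electronic energy, a rule that is off by 1.3 kcal/mol or less eight times out of ten; the lower member stays the lower in 231 of 261 pairs that can be ranked; the 0.5 kcal/mol of a difference compares with 17.5 kcal/mol for a reaction energy on its own: at least double; agreement between the two settings is counted; the accuracy of the harmonic treatment is a separate matter.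

This pair's own difference changes by 1.5 kcal/mol between the two settings, outside the rule's 1.3 kcal/mol; in electronic energy as in free energy, the lower reaction energy belongs to the ethyl member.

How often such an estimate holds was counted on some computed cases of the class; for further cases it may hold less often.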